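Read from the structures, `C=CC[N:2]=[N+:3]=[N-:5].Fc1cc(F)cc(C[C:8]#[CH:9])c1>>C=CC[n:2]1[n:3][n:5][cH:9][c:8]1Cc1cc(F)cc(F)c1` places an allyl group on N2, the azide nitrogen bonded to N3, while N5 ends the chain. N3 bears the formal positive charge and N5 the formal negative charge. In the alkyne, C9 carries one hydrogen and C8 carries a methylene group, which links it to a phenyl ring with two fluorine atoms. Two bonds form, N2-C8 and N5-C9, and in the product these atoms belong to a ring of five atoms, three nitrogens side by side and two carbons. The allyl group stays on N2, the methylene group stays on C8 and the hydrogen stays on C9. As drawn, from left to right, this step is a 1,3-dipolar cycloaddition of an azide to an alkyne.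

The saddle point and the minima on both sides were optimised at B3LYP-D3(BJ)/def2-SVP, and at that saddle point the reacting atoms form a ring of five atoms. Every other level named in this paragraph is a single point on those structures. Two questions are open. How high does the saddle point stand above the separated molecules, and what energy lies between the two sides of the step? And how far do these two numbers differ from one level to another?

Here the level is B3LYP-D3(BJ)/def2-SVP in the gas phase, energies are told in electronic energy and a barrier is measured from the separated molecules, save where something else is named. The optimised structures give a 10.4 kcal/mol barrier above the separated molecules, in electronic energy at B3LYP-D3(BJ)/def2-SVP in the gas phase. The step as a whole comes with a reaction energy that comes to -77.5 kcal/mol between the separate, relaxed molecules of the two sides, in electronic energy at B3LYP-D3(BJ)/def2-SVP in the gas phase.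

The single points begin with one that keeps the basis set of the geometry's own level, and on the saddle point it has a 21.0 kcal/mol barrier above the separated molecules, in electronic energy at B3LYP/def2-SVP//B3LYP-D3(BJ)/def2-SVP in the gas phase. Beside it stands a reaction energy that comes to -66.4 kcal/mol between the separate, relaxed molecules of the two sides, in electronic energy at B3LYP/def2-SVP//B3LYP-D3(BJ)/def2-SVP in the gas phase. Counted as a shift, going from B3LYP-D3(BJ)/def2-SVP to B3LYP/def2-SVP//B3LYP-D3(BJ)/def2-SVP, in electronic energy in the gas phase, raises the barrier, counted from the separated molecules, by 10.6 kcal/mol.

Two single points that differ in basis set alone come next, and the first of them yields a 17.1 kcal/mol barrier above the separated molecules, in electronic energy at M06-2X/6-311+G(d,p)//B3LYP-D3(BJ)/def2-SVP in the gas phase. For the step as a whole it has a reaction energy that comes to -76.7 kcal/mol between the separate, relaxed molecules of the two sides, in electronic energy at M06-2X/6-311+G(d,p)//B3LYP-D3(BJ)/def2-SVP in the gas phase. As a shift, going from B3LYP-D3(BJ)/def2-SVP to M06-2X/6-311+G(d,p)//B3LYP-D3(BJ)/def2-SVP, in electronic energy in the gas phase, raises the barrier, counted from the separated molecules, by 6.7 kcal/mol. The second of them yields a 20.4 kcal/mol barrier above the separated molecules, in electronic energy at M06-2X/def2-TZVP//B3LYP-D3(BJ)/def2-SVP in the gas phase. Its counterpart for the whole step is a reaction energy that comes to -73.1 kcal/mol between the separate, relaxed molecules of the two sides, in electronic energy at M06-2X/def2-TZVP//B3LYP-D3(BJ)/def2-SVP in the gas phase. Its shift is plain as well: going from B3LYP-D3(BJ)/def2-SVP to M06-2X/def2-TZVP//B3LYP-D3(BJ)/def2-SVP, in electronic energy in the gas phase, raises the barrier, counted from the separated molecules, by 10.0 kcal/mol.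

The last single point arrives, on the same saddle point, at a 19.6 kcal/mol barrier above the separated molecules, in electronic energy at ωB97X-D/def2-TZVP//B3LYP-D3(BJ)/def2-SVP in the gas phase. The whole step there carries a reaction energy that comes to -76.0 kcal/mol between the separate, relaxed molecules of the two sides, in electronic energy at ωB97X-D/def2-TZVP//B3LYP-D3(BJ)/def2-SVP in the gas phase. Counted as a shift once again, going from B3LYP-D3(BJ)/def2-SVP to ωB97X-D/def2-TZVP//B3LYP-D3(BJ)/def2-SVP, in electronic energy in the gas phase, raises the barrier, counted from the separated molecules, by 9.2 kcal/mol.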